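`CS(=O)(=O)/[CH:6]=[CH:5]/[CH:4]=[CH2:8].Clc1ccccc1[CH:9]=[O:7]`

Six atoms make up the ring in which the bonds change: C6, C5, C4 and C8 from the diene, C9 and O7 from the aldehyde. For the 2-chlorophenyl member the reaction is drawn as `CS(=O)(=O)/[CH:6]=[CH:5]/[CH:4]=[CH2:8].Clc1ccccc1[CH:9]=[O:7]>>CS(=O)(=O)[C@H:6]1[CH:5]=[CH:4][CH2:8][O:7][C@H:9]1c1ccccc1Cl`, and for the acetoxymethyl member as `CS(=O)(=O)/[CH:6]=[CH:5]/[CH:4]=[CH2:8].CC(=O)OC[CH:9]=[O:7]>>CC(=O)OC[C@@H:9]1[C@H:6](S(C)(=O)=O)[CH:5]=[CH:4][CH2:8][O:7]1`. Two bonds form, C6-C9 and C8-O7, and the product carries a six-membered ring with one oxygen in it. In the drawing, C5-C4 rises to a double bond, while C6-C5, C4-C8 and C9-O7 each drop to a single bond.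

The diene is the same in both reactions, with its methyl sulfone group on C6. The one thing changed is the group on C9: a 2-chlorophenyl ring in one aldehyde, an acetoxymethyl chain in the other. That group sits directly on a reacting atom, one that gains a bond. What does the swap do to the barrier? And what does it do at each new bond, the one on C9 and the one on its neighbour O7?

Here the level is ωB97M-V/def2-TZVP//B3LYP-D3(BJ)/def2-SVP in the gas phase, energies are told in electronic energy and a barrier is measured from the separated molecules, save where something else is named. For this swap, from the 2-chlorophenyl member to the acetoxymethyl member the barrier in electronic energy above the separated molecules at ωB97M-V/def2-TZVP//B3LYP-D3(BJ)/def2-SVP in the gas phase goes down by 3.4 kcal/mol, from 24.1 kcal/mol to 20.7 kcal/mol.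

Now the two transition states, member by member. By bond order is meant the Wiberg bond order in the IAO basis, by charge the IAO charge, at B3LYP-D3(BJ)/def2-SVP. The bond to ask about next is C6-C9, the new bond on the carbon that carries the changed group. In the calculation, C6-C9 stands at 38% of its change in bond order at the transition state of the 2-chlorophenyl member, while C6-C9 stands at 43% of its change in bond order at the transition state of the acetoxymethyl member. Then comes C8-O7, the new bond on the neighbour of that carbon. Here the share of its change in bond order that C8-O7 has made at the transition state of the 2-chlorophenyl member, 53%, is larger than that at the transition state of the acetoxymethyl member, 44%. How do the two new bonds stand to each other in the acetoxymethyl member? C8-O7 and C6-C9 are about equally far along at the transition state of the acetoxymethyl member.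

Where on the path do the two transition states stand? The transition state is central in both members. And the charges on the four atoms of the new bonds? The two members are about the same in the charge on C6, the charge on C8, the charge on C9 and the charge on O7, all at the transition state.

Where does each reaction end? The reaction energy in electronic energy between the separate, relaxed molecules of the two sides at ωB97M-V/def2-TZVP//B3LYP-D3(BJ)/def2-SVP in the gas phase for the 2-chlorophenyl member, -26.8 kcal/mol, is higher than that for the acetoxymethyl member, -30.5 kcal/mol. One further pair of barriers stands beside the first: the barrier in electronic energy above the separated molecules at B3LYP-D3(BJ)/def2-SVP in the gas phase for the 2-chlorophenyl member, 16.6 kcal/mol, is higher than that for the acetoxymethyl member, 10.9 kcal/mol.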